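Two bonds have to be broken in `COc1cccc(-[n:6]2[n:1][n:2][c:3](C)[n:4]2)c1>>COc1cccc([N-:6][N+:4]#[C:3]C)c1.[N:1]#[N:2]`: C3-N2 and N6-N1. The step drawn here, read from left to right, is a loss of dinitrogen from a 2,5-disubstituted tetrazole to a nitrile imine. The reactant `COc1cccc(-[n:6]2[n:1][n:2][c:3](C)[n:4]2)c1` holds a five-membered ring of four nitrogen atoms and one carbon atom. Going round that ring, N6 is bonded to N1, N1 to N2, N2 to C3, C3 to N4, and N4 back to N6. Two ring atoms carry substituents. N6 bears a phenyl ring, which has a methoxy group meta to the carbon joined to N6. C3 bears a methyl group. N1, N2 and N4 carry no substituent. N1 and N2 are neighbours in the ring, so the two bonds that break are the ones linking this pair to the remaining atoms: C3-N2 on one side and N6-N1 on the other. The pair leaves as a unit, and C3, N4 and N6 stay connected as a chain. The methyl group and the methoxy-bearing phenyl ring have no bond among those that change. Two molecules result. One is `[N:1]#[N:2]`, dinitrogen, with a triple bond between N1 and N2. The other is the open-chain `C[C:3]#[N+:4][N-:6]c1cccc(OC)c1`, with a triple bond between C3 and N4. In it, C3 bears the methyl group and N4, N4 carries a formal positive charge, and N6 carries a formal negative charge while bearing the phenyl ring and N4. Gas phase, electronic energies, barriers from the minimum at the reactant end of the path; the geometries come from B3LYP-D3(BJ)/def2-SVP. 45.6 kcal/mol at M06-2X/def2-TZVP, 46.8 kcal/mol at ωB97M-V/def2-TZVP: this step's barrier moves by +1.2 kcal/mol between the two. The 55 steps of its class computed alike show +1.3 kcal/mol in the median for that change, eight of ten between +1.0 kcal/mol and +1.5 kcal/mol: this step lies inside that span. The barrier at M06-2X/def2-TZVP with the class's median added came within 0.3 kcal/mol of the barrier at ωB97M-V/def2-TZVP in eight of ten or more of these steps: allow for as much on a next step of the class. On this step itself 45.6 kcal/mol with the median added gives 46.9 kcal/mol, 0.1 kcal/mol from the 46.8 kcal/mol at ωB97M-V/def2-TZVP: within that allowance; taken as it is, the barrier at M06-2X/def2-TZVP misses that at ωB97M-V/def2-TZVP by 1.2 kcal/mol; this step is itself among the 55 steps counted.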